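The bonds to be made and broken in `CC(=O)/[CH:3]=[N+:9](/C)[CH2-:7].CC(=O)O[CH:5]=[CH2:1]>>CC(=O)O[C@@H:5]1[C@H:3](C(C)=O)[N:9](C)[CH2:7][CH2:1]1` are where we begin. Two new bonds form, C3-C5 and C7-C1, and C5-C1 and C3-N9 each drop to a single bond. Every atom of both molecules stays in the product.

The step drawn here, read from left to right, is a 1,3-dipolar cycloaddition of an azomethine ylide to an alkene.

Let us read the two partners off the board. In the ylide, C3 carries a hydrogen and the non-reacting carbonyl group, N9 carries a methyl group and the formal positive charge, and C7 is a methylene end with the formal negative charge. In the alkene, C5 carries a hydrogen and the acetoxy group, and C1 is the other methylene end. C3 is joined to C5 and C7 to C1, so a five-membered ring closes, running from N9 through C3, C5, C1 and C7 back to N9. The acetoxy group and the carbonyl group end up on neighbouring ring carbons, C5 and C3.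

We optimise the saddle point and the minima on both sides at B3LYP-D3(BJ)/def2-SVP in the gas phase. The saddle point we take up here is exo, with the carbonyl group on C3 s-trans to the reacting C3-N9 double bond. Every other level is a single point on those geometries. How high is the barrier at each level? And what reaction energy does each level give?

For what comes next, energies are given in electronic energy at B3LYP-D3(BJ)/def2-SVP in the gas phase and a barrier is counted from the separated molecules, unless something else is named. We begin with the level of the optimisation, where the calculation gives a barrier of 5.9 kcal/mol above the separated molecules, in electronic energy at B3LYP-D3(BJ)/def2-SVP in the gas phase. The first single point yields a barrier of 17.3 kcal/mol above the separated molecules, in electronic energy at B3LYP/6-31G(d)//B3LYP-D3(BJ)/def2-SVP in the gas phase. The second brings a barrier of 10.0 kcal/mol above the separated molecules, in electronic energy at M06-2X/def2-TZVP//B3LYP-D3(BJ)/def2-SVP in the gas phase. With the third we arrive at a barrier of 9.4 kcal/mol above the separated molecules, in electronic energy at PBE0-D3(BJ)/def2-TZVP//B3LYP-D3(BJ)/def2-SVP in the gas phase.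

Now we turn to the product end of the path, taking the levels in the same order. We start from a reaction energy that comes to -52.5 kcal/mol between the separate, relaxed molecules of the two sides, in electronic energy at B3LYP-D3(BJ)/def2-SVP in the gas phase. The first single point yields a reaction energy that comes to -45.3 kcal/mol between the separate, relaxed molecules of the two sides, in electronic energy at B3LYP/6-31G(d)//B3LYP-D3(BJ)/def2-SVP in the gas phase. The second brings a reaction energy that comes to -53.0 kcal/mol between the separate, relaxed molecules of the two sides, in electronic energy at M06-2X/def2-TZVP//B3LYP-D3(BJ)/def2-SVP in the gas phase. With the third we arrive at a reaction energy that comes to -55.3 kcal/mol between the separate, relaxed molecules of the two sides, in electronic energy at PBE0-D3(BJ)/def2-TZVP//B3LYP-D3(BJ)/def2-SVP in the gas phase.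

How far does each barrier lie from the one at the level of the optimisation? We go through the single points once again. For the first of them, in electronic energy in the gas phase, the change from B3LYP-D3(BJ)/def2-SVP to B3LYP/6-31G(d)//B3LYP-D3(BJ)/def2-SVP raises the barrier, counted from the separated molecules, by 11.4 kcal/mol. For the second, in electronic energy in the gas phase, the change from B3LYP-D3(BJ)/def2-SVP to M06-2X/def2-TZVP//B3LYP-D3(BJ)/def2-SVP raises the barrier, counted from the separated molecules, by 4.1 kcal/mol. And for the third, in electronic energy in the gas phase, the change from B3LYP-D3(BJ)/def2-SVP to PBE0-D3(BJ)/def2-TZVP//B3LYP-D3(BJ)/def2-SVP raises the barrier, counted from the separated molecules, by 3.5 kcal/mol.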